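`C[Si](C)(C)[C:1]1=[CH:5][CH2:8]C[CH2:4]1>>C[Si](C)(C)[C:1]1=[CH:4]C[CH:8]=[CH:5]1.[H][H]`

`FC(F)(F)[C:1]1=[CH:5][CH2:8]C[CH2:4]1>>FC(F)(F)[C:1]1=[CH:4]C[CH:8]=[CH:5]1.[H][H]`

The two reactions drawn here belong to one class: read from left to right, each is a loss of dihydrogen from a five-membered ring (a 1,4-elimination across the ring).

The single change between the two structures is the group on C1: a trimethylsilyl group in the trimethylsilyl member, a trifluoromethyl group in the trifluoromethyl member. Each reactant is a cyclopentene, a five-membered carbon ring with one double bond, and that double bond joins C1 to C5. In both reactions the H8-H4 bond forms, and the H8-C8 and C4-H4 bonds break. Within the ring, C5-C1 drops to a single bond, while C8-C5 and C1-C4 each rise to a double bond. The changed group sits on C1, which carries neither departing hydrogen: C1 is bonded directly to C4, and C5 stands between C1 and C8. The ring methylene linking C4 and C8 keeps both its hydrogens. The products are dihydrogen and a cyclopentadiene bearing the group on C1.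

All barriers here are electronic energies in the gas phase; each structure is the one optimised at B3LYP-D3(BJ)/def2-SVP, whatever the level of its energy; the zero of both barriers is the reactant at its lowest located minimum; two barriers that lie 1.0 kcal/mol or less apart count as too close to call. At B3LYP-D3(BJ)/def2-SVP one finds a barrier of 60.5 kcal/mol for the trimethylsilyl member and of 62.2 kcal/mol for the trifluoromethyl member; the trimethylsilyl member's is the lower by 1.7 kcal/mol. The trimethylsilyl member's barrier stands at 64.2 kcal/mol and the trifluoromethyl member's at 65.7 kcal/mol at ωB97M-V/def2-TZVP, a gap of 1.5 kcal/mol with the trimethylsilyl member as the lower. The barriers move by +3.7 kcal/mol for the trimethylsilyl member and by +3.5 kcal/mol for the trifluoromethyl member between B3LYP-D3(BJ)/def2-SVP and ωB97M-V/def2-TZVP; taken as the trifluoromethyl member's barrier less the trimethylsilyl member's, the gap is +1.7 kcal/mol at B3LYP-D3(BJ)/def2-SVP and +1.5 kcal/mol at ωB97M-V/def2-TZVP, a move of 0.2 kcal/mol. Over 213 counted pairs, made of 178 reactions of this class, the median size of a barrier's move is 2.7 kcal/mol, that of a gap's move 0.1 kcal/mol; 0.3 kcal/mol or less holds for eight of ten gaps; the order that is called at B3LYP-D3(BJ)/def2-SVP, in 60 pairs, stands at ωB97M-V/def2-TZVP in 56, is turned round in none and is too close to call in 4; this pair is among those counted. Where a further pair of the class comes in, the gap at ωB97M-V/def2-TZVP is usually found within 0.3 kcal/mol of the gap at B3LYP-D3(BJ)/def2-SVP; the barriers themselves move at least twice as far: 2.7 kcal/mol in the median against 0.1 kcal/mol; none of these numbers says how accurate either level is. With 0.2 kcal/mol, the move of this pair's gap lies within the 0.3 kcal/mol that eight of ten keep; the pair's order holds: the trimethylsilyl member has the lower barrier at B3LYP-D3(BJ)/def2-SVP and at ωB97M-V/def2-TZVP.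

How often such an estimate holds was counted on some computed cases of the class; for further cases it may hold less often.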